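Bonds to account for in `C[SiH2:6][CH2:5][C@@H:7](C1CC1)[F:2]>>C[SiH2:6][F:2].C1CC1[CH:7]=[CH2:5]`: Si6-F2 forms, Si6-C5 breaks, C7-F2 breaks. In the same step C5-C7 rises to a double bond. Reading the left side: Si6 carries a methyl group and two hydrogens, and the methylene carbon C5 joins it to C7. C7 carries the fluorine F2 and the cyclopropyl group. So the fluorine has to leave C7 and end up on Si6, while C5 and C7 leave the silicon behind as part of the alkene `[CH2:5]=[CH:7]C1CC1`. The silicon comes away as `C[SiH2:6][F:2]`. The cyclopropyl group stands intact on both sides of the drawing. C7 is a stereocentre on the left and has stopped being one on the right. Every bond change on the drawing lies among Si6, C5, C7 and F2.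

The step drawn here, read from left to right, is a four-centre beta-elimination of a 2-substituted ethylsilane.

The saddle point and the minima on both sides were optimised at B3LYP-D3(BJ)/def2-SVP; every other level here is a single point on those structures. The drawing leaves the energies open. How high is the barrier? What energy separates the two sides? And how far do those two numbers differ from level to level?

Here the level is B3LYP-D3(BJ)/def2-SVP in the gas phase, energies are told in electronic energy and a barrier is measured from the reactant at its lowest located minimum, save where something else is named. For the step as drawn, the calculation gives a 32.7 kcal/mol barrier above the reactant at its lowest located minimum, in electronic energy at B3LYP-D3(BJ)/def2-SVP in the gas phase. For the overall change it finds a reaction energy that comes to -9.9 kcal/mol between the separate, relaxed molecules of the two sides, in electronic energy at B3LYP-D3(BJ)/def2-SVP in the gas phase. These two are the reference for everything below.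

Basis sets next, with the functional kept. What do single points at B3LYP-D3(BJ)/6-31G(d) give? The saddle point comes out with a 31.1 kcal/mol barrier above the reactant at its lowest located minimum, in electronic energy at B3LYP-D3(BJ)/6-31G(d)//B3LYP-D3(BJ)/def2-SVP in the gas phase. Going from B3LYP-D3(BJ)/def2-SVP to B3LYP-D3(BJ)/6-31G(d)//B3LYP-D3(BJ)/def2-SVP, in electronic energy in the gas phase, lowers the barrier, counted from the reactant at its lowest located minimum, by 1.6 kcal/mol. For the overall change, these single points yield a reaction energy that comes to -11.7 kcal/mol between the separate, relaxed molecules of the two sides, in electronic energy at B3LYP-D3(BJ)/6-31G(d)//B3LYP-D3(BJ)/def2-SVP in the gas phase.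

Then the other basis set: what happens at B3LYP-D3(BJ)/def2-TZVP? Here the saddle point has a 28.6 kcal/mol barrier above the reactant at its lowest located minimum, in electronic energy at B3LYP-D3(BJ)/def2-TZVP//B3LYP-D3(BJ)/def2-SVP in the gas phase. Going from B3LYP-D3(BJ)/def2-SVP to B3LYP-D3(BJ)/def2-TZVP//B3LYP-D3(BJ)/def2-SVP, in electronic energy in the gas phase, lowers the barrier, counted from the reactant at its lowest located minimum, by 4.1 kcal/mol. The overall change stands at a reaction energy that comes to -18.5 kcal/mol between the separate, relaxed molecules of the two sides, in electronic energy at B3LYP-D3(BJ)/def2-TZVP//B3LYP-D3(BJ)/def2-SVP in the gas phase.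

Last, a change of functional: how do the two numbers stand at M06-2X/6-31G(d)? The saddle point now has a 36.6 kcal/mol barrier above the reactant at its lowest located minimum, in electronic energy at M06-2X/6-31G(d)//B3LYP-D3(BJ)/def2-SVP in the gas phase. The overall change comes with a reaction energy that comes to -10.1 kcal/mol between the separate, relaxed molecules of the two sides, in electronic energy at M06-2X/6-31G(d)//B3LYP-D3(BJ)/def2-SVP in the gas phase. Going from B3LYP-D3(BJ)/def2-SVP to M06-2X/6-31G(d)//B3LYP-D3(BJ)/def2-SVP, in electronic energy in the gas phase, raises the barrier, counted from the reactant at its lowest located minimum, by 3.9 kcal/mol.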